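Which carbon gives up the formyl group, and which carbon takes it? I read the reactant, `O=[CH:3][C@H:2](O)[C:8](O)=[C:4]=[O:6]`. C3 is the aldehyde carbon. It hangs on C2, which also carries a hydroxyl group and a hydrogen. C2 is bonded to C8, which bears the other hydroxyl group. C8 is double-bonded to C4, and C4 is double-bonded to O6. That is a ketene end.

Now the product, `O=[CH:3][C:4](=[O:6])/[C:8](O)=[CH:2]/O`. C3 sits on C4. So C3-C4 forms. C2-C3 breaks. The formyl group has changed its place from one carbon of the three-carbon chain to the other outer carbon. C2-C8 rises to a double bond. C8-C4 drops to a single bond. C4 keeps O6 as a ketone oxygen.

I count the atoms involved. C3, C2, C8 and C4 make a ring of four atoms at the saddle point. C3 has to hold on to two carbons at once there. How long are these two contacts? The calculation gives C3-C4 at 1.99 Å and C2-C3 at 2.07 Å at the transition state.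

Distances alone do not tell me how much bonding remains. I need bond orders, and a word on what they mean: the charges are IAO charges and the bond orders are of Wiberg's kind, in the IAO basis, at B3LYP-D3(BJ)/def2-SVP on the data set's geometries. The saddle point then shows C3-C4 with a bond order of 0.37 at the transition state and C2-C3 with a bond order of 0.40. What of the chain beneath the formyl group? The calculation finds C2-C8 with a bond order of 1.15 and C8-C4 with a bond order of 1.42. The ketene oxygen is next, and I get C4-O6 with a bond order of 1.83.

How far has each of the two main bonds come? In shares of the change, C3-C4 has made 39% of its change in bond order, and C2-C3 has made 59% of its change in bond order. Does the saddle point look like the reactant or like the product? By the calculation, this is a central transition state.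

Does the formyl carbon carry charge while it sits between its two partners? The calculation puts a charge of 0.15 e on C3 at the transition state and a charge of 0.28 e on C4.

Now the energies. My convention: unless something else is named, an energy here is an electronic energy at B3LYP-D3/TZVP in the gas phase, and a barrier is counted from the reactant as the data set optimised it on its own. The energies are the RGD1 data set's own, at B3LYP-D3/TZVP; the set assigned the saddle point to this reaction with a trained classifier and reports no path followed from it at a DFT level; bond orders and charges are ours, at B3LYP-D3(BJ)/def2-SVP on the data set's geometries. How high is the climb? The calculation gives a 48.4 kcal/mol barrier in electronic energy at B3LYP-D3/TZVP in the gas phase (above the reactant as the data set optimised it on its own). How do the two sides compare? It gives a reaction energy of -12.6 kcal/mol in electronic energy at B3LYP-D3/TZVP in the gas phase (between the molecules of the two sides, each as the data set optimised it on its own). And the way back? There the calculation gives a reverse barrier of 61.0 kcal/mol in electronic energy at B3LYP-D3/TZVP in the gas phase (above the product as the data set optimised it on its own).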